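What are the two molecules in this step, and which atoms end up bonded to which?

Start with the reaction as drawn: `FC(F)(F)c1ccc([N:1]=[N+:4]=[N-:5])cc1.CO[CH:6]=[CH2:2]>>CO[C@@H:6]1[N:1](c2ccc(C(F)(F)F)cc2)[N:4]=[N:5][CH2:2]1`. On the left, N1 carries a benzene ring, and that ring holds a trifluoromethyl group para to N1. N1 is bonded to N4, which bears a formal positive charge, and N4 is bonded to the terminal N5, which bears a formal negative charge. The other molecule is methyl vinyl ether: C6 carries a methoxy group and one hydrogen, and C2 is a methylene end, joined to C6 by a double bond.

As drawn, from left to right, this step is a 1,3-dipolar cycloaddition of an azide to an alkene.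

Now look at the right side of the arrow. The product is one molecule, a triazoline, with a ring of five atoms. Two bonds are new there. N1-C6 forms, joining the nitrogen that bears the aryl group to the carbon that bears the methoxy group. N5-C2 forms, joining the terminal nitrogen to the methylene carbon. No pair of atoms loses its connection on the way across. C6-C2 drops to a single bond, and N1-N4 drops to a single bond. The ring's one double bond stands between N4 and N5, and the product carries no formal charges. C6 has four different neighbours in the product: the methoxy oxygen, a hydrogen, N1 and C2. It is drawn as a stereocentre with one configuration.

The comparison is of electronic energies in the gas phase; both levels are run on one set of geometries, from B3LYP-D3(BJ)/def2-SVP; each reaction energy is taken between the separate, relaxed molecules of the two sides. At B3LYP/def2-SVP this step's reaction energy is -21.6 kcal/mol; at B3LYP-D3(BJ)/def2-SVP it is -28.9 kcal/mol: a shift of -7.3 kcal/mol. Over 636 counted steps of this class, the shift has its median at -7.5 kcal/mol; -9.2 kcal/mol to -6.0 kcal/mol holds eight of ten; this step is among those counted and lies inside that span. Given a further step of the class, take 7.5 kcal/mol off its reaction energy at B3LYP/def2-SVP to estimate the one at B3LYP-D3(BJ)/def2-SVP, give or take 1.7 kcal/mol, as far as that span reaches from the median; the margin tells how well the one level can stand in for the other in this class, not how accurate either is. This step by the rule: -21.6 kcal/mol less 7.5 kcal/mol comes to -29.1 kcal/mol, against -28.9 kcal/mol at B3LYP-D3(BJ)/def2-SVP, 0.2 kcal/mol away, inside the margin.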